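At the reactant end of the path, before any bond has started to change, there are two separate molecules. The full step runs `C[c:4]1[n:9][cH:3][cH:8][n:6][n:5]1.O=[N+]([O-])[CH:1]=[CH2:10]>>C[C@@:4]12[N:9]=[CH:3][C@@H:8]([N:6]=[N:5]1)[C@@H:1]([N+](=O)[O-])[CH2:10]2`. As drawn, from left to right, this step is a Diels-Alder reaction of an azine with an alkene.

The azine is `C[c:4]1[n:9][cH:3][cH:8][n:6][n:5]1`, a six-membered ring of three nitrogens and three carbons. Going round the ring from the substituted carbon: C4 is bonded to N5, N5 to N6, N6 to C8, C8 to C3, C3 to N9, and N9 back to C4. C4 carries a methyl group and has a nitrogen on each side, N5 and N9. C8 carries one hydrogen and has N6 on one side and C3 on the other. C3 also carries one hydrogen, and the three ring nitrogens carry no substituent. C4 and C8 stand opposite each other in the ring, with three bonds between them in either direction.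

The alkene is `O=[N+]([O-])[CH:1]=[CH2:10]`, nitroethene. C1 carries the nitro group and one hydrogen, and C10 is a methylene end with two hydrogens.

Now the changes, read off the two sides of the drawing. C4-C10 forms, joining the methyl-bearing ring carbon to the methylene end. C8-C1 forms, joining the ring carbon that carries a hydrogen to the carbon that carries the nitro group. Those are the two new bonds, and no bond breaks outright. C10-C1 drops to a single bond. In the ring, C4-N5, N6-C8, C4-N9 and C3-C8 each drop to a single bond, while N5-N6 rises to a double bond and N9-C3 rises to a double bond.

The product is `C[C@@:4]12[N:9]=[CH:3][C@@H:8]([N:6]=[N:5]1)[C@@H:1]([N+](=O)[O-])[CH2:10]2`. All atoms of both partners remain in this one molecule. C4 and C8 are now bridgeheads, linked by three bridges of two atoms each: N5 and N6, N9 and C3, and C10 and C1. Three six-membered rings share those two bridgeheads. C4 holds the methyl group, N5, N9 and C10. C8 holds its hydrogen, N6, C3 and C1. The nitro group stays on C1, next to C8, and C10 stands between C4 and C1.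

At B3LYP-D3(BJ)/def2-SVP in the gas phase: electronic energies, counted from the complex of the two partners; a bond's progress is the share made of its change in Wiberg bond order between the path's two ends. The barrier comes to 24.5 kcal/mol, the reaction energy to -7.1 kcal/mol. At the saddle point C4-C10 measures 2.08 Å (bond order 0.42) and C8-C1 measures 2.13 Å (bond order 0.39). On the mean the two forming bonds have come 43% of their way at the saddle point; the 210 steps of its class computed alike show a median of 42%, eight of ten between 39% and 44%: this step lies at the upper edge of that span, within a point of its end. These steps split at their median reaction energy, -7.0 kcal/mol: the more downhill half has its saddle points at a median of 41%, the other half at 43%: in this class the bonds have come less far at the saddle points of the more downhill steps; this step is of the more downhill half. Three classes, computed alike and ordered by their median reaction energies, each with that median and, behind it, the median of how far the bonds have come at its saddle points: 120 steps of the kind a 1,3-dipolar cycloaddition of an azomethine imine to an alkene: -37.5 kcal/mol, 31%; 251 steps of the kind a [2+2] cycloaddition of two ketenes to a 4-alkylidene beta-lactone (the diketene type): -30.8 kcal/mol, 33%; this step's own class, 210 steps: -7.0 kcal/mol, 42%. A next step of this step's class has 3 points to allow for around the class's median: eight of ten or more of its steps keep within that; less far the more downhill that next step is. For steps of this kind the more reliable ωB97M-V/def2-TZVP puts the reaction energy about 6 kcal/mol lower than B3LYP-D3(BJ)/def2-SVP does, which would make it about -13 kcal/mol for this step. At ωB97M-V/def2-TZVP the median reaction energy for this step's class would be about -13 kcal/mol in place of -7.0 kcal/mol.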